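`CC(C)(C)[C:8]#[N+:2][CH-:6][C:7](C)=[CH2:5]`

Student: I keep seeing several numbers quoted as the barrier of one saddle point, so which one is the barrier?

Tutor: Let us begin with the groups around the reacting atoms, before any number. A tert-butyl group sits on C8, and C8 is joined by a triple bond to N2, which carries the positive formal charge. N2 is bonded to C6, a carbon with one hydrogen and the negative formal charge. C6 is bonded to C7, which bears a methyl group and a double bond to the methylene end, C5. Here is the step as drawn: `CC(C)(C)[C:8]#[N+:2][CH-:6][C:7](C)=[CH2:5]>>CC(C)(C)[C:8]1=[N:2][CH:6]=[C:7](C)[CH2:5]1`. The new bond is C8-C5. C7-C5 drops to a single bond, C8-N2 drops to a double bond, and C6-C7 rises to a double bond. The product is drawn neutral, with a five-membered ring.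

As drawn, from left to right, this step is a 1,5-electrocyclisation of a C-vinyl nitrile ylide.

One saddle point lies between these two structures. How high is it? And what becomes of that height as we go from one kind of energy to the next? Each number you have seen belongs to a definite choice, so we name the choice every time.

What follows is electronic energy at ωB97M-V/def2-TZVP on geometries from B3LYP-D3(BJ)/def2-SVP in the gas phase, with each barrier counted from the reactant at its lowest located minimum, wherever nothing else is named. Starting from the bare electronic energy, the step faces a barrier of 11.0 kcal/mol at ωB97M-V/def2-TZVP//B3LYP-D3(BJ)/def2-SVP in the gas phase, in electronic energy, above the reactant at its lowest located minimum.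

Zero-point energy is the vibrational energy that a molecule keeps even in its lowest vibrational state. With that term included, the calculation arrives at a barrier of 10.5 kcal/mol at ωB97M-V/def2-TZVP//B3LYP-D3(BJ)/def2-SVP in the gas phase, in electronic energy with zero-point energy, above the reactant at its lowest located minimum. Enthalpy is the next kind, and for it the step has a barrier of 10.0 kcal/mol at ωB97M-V/def2-TZVP//B3LYP-D3(BJ)/def2-SVP in the gas phase, in enthalpy, above the reactant at its lowest located minimum.

Now free energy, where two further choices come in. The harmonic treatment brings a barrier of 11.8 kcal/mol at ωB97M-V/def2-TZVP//B3LYP-D3(BJ)/def2-SVP in the gas phase, in free energy (harmonic, 1 atm), above the reactant at its lowest located minimum. What happens when the low modes are treated differently? The step then shows a barrier of 11.2 kcal/mol at ωB97M-V/def2-TZVP//B3LYP-D3(BJ)/def2-SVP in the gas phase, in free energy (low modes after Grimme, 1 atm), above the reactant at its lowest located minimum.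

The standard state is the remaining choice, and we can take it for each of those two treatments. The harmonic one comes out as a barrier of 11.8 kcal/mol at ωB97M-V/def2-TZVP//B3LYP-D3(BJ)/def2-SVP in the gas phase, in free energy (harmonic, 1 M), above the reactant at its lowest located minimum. The treatment of the low modes comes out as a barrier of 11.2 kcal/mol at ωB97M-V/def2-TZVP//B3LYP-D3(BJ)/def2-SVP in the gas phase, in free energy (low modes after Grimme, 1 M), above the reactant at its lowest located minimum.

Where does the step lead? The path ends with a -41.4 kcal/mol reaction energy at B3LYP-D3(BJ)/def2-SVP in the gas phase, in electronic energy, between the minima at the two ends of the path. The step has a -49.7 kcal/mol reaction energy at ωB97M-V/def2-TZVP//B3LYP-D3(BJ)/def2-SVP in the gas phase, in electronic energy, between the minima at the two ends of the path.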